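`COC[N:1]=[N+:5]=[N-:7].Fc1ccccc1[C:9]#[CH:3]>>COC[n:1]1[n:5][n:7][cH:3][c:9]1-c1ccccc1F`

`C=C[N:1]=[N+:5]=[N-:7].Fc1ccccc1[C:9]#[CH:3]>>C=C[n:1]1[n:5][n:7][cH:3][c:9]1-c1ccccc1F`

Taken from left to right as drawn, the one reaction is a 1,3-dipolar cycloaddition of an azide to an alkyne and so is the other.

Both reactions share one terminal alkyne: C9 carries an ortho-fluorophenyl ring, C3 carries hydrogen, and a triple bond joins the two carbons. Both also share an azide chain of three nitrogens, N1, N5 and N7, in which N5 bears a positive formal charge and N7 a negative one. The left-hand side of each reaction holds two separate molecules, the azide and the alkyne, and the right-hand side holds one. That molecule has two bonds that the left-hand side lacks: N1-C9 forms, and N7-C3 forms. They close a ring of five atoms, N1, N5, N7, C3 and C9. Gone on the right-hand side are the triple bond between C9 and C3, which has become a ring bond, and the formal charges on N5 and N7. The one group that is changed stands on N1. In the methoxymethyl member it is a methoxymethyl group, joined to N1 through its methylene carbon, with the methoxy oxygen bonded to that carbon. In the vinyl member it is a vinyl group, joined to N1 through one carbon of its carbon-carbon double bond. On the left-hand side this group sits on N1, at one end of the azide chain. On the right-hand side it sits on the ring atom N1, next to C9, which bears the fluorophenyl ring.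

Reaction energies are ranked with their signs, the more negative being the lower, and not ranked at 1.0 kcal/mol or less apart; in the solvent model no structure is relaxed again: reactants and products stand as optimised in the gas phase; the reaction energies compared are electronic ones, from the single level B3LYP-D3(BJ)/def2-SVP; for both members the reaction energy is taken between the separate, relaxed molecules of the two sides, right-hand side less left-hand side.

The methoxymethyl member has a reaction energy of -76.1 kcal/mol in the gas phase, the vinyl member one of -70.6 kcal/mol; the difference comes to 5.5 kcal/mol, and the lower value belongs to the methoxymethyl member.

In a conductor-like polarizable continuum model of acetonitrile the methoxymethyl member shows a reaction energy of -76.2 kcal/mol, the vinyl member one of -72.0 kcal/mol; the methoxymethyl member's reaction energy is the lower of the two, by 4.2 kcal/mol.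

Run the vinyl member's reaction forwards and the methoxymethyl member's backwards, on paper: the energy of that exchange is the vinyl member's reaction energy less the methoxymethyl member's.

Putting the conductor-like model of acetonitrile in place of the gas phase shifts the methoxymethyl member's reaction energy by -0.1 kcal/mol and the vinyl member's by -1.4 kcal/mol; the difference between the two changes by 1.3 kcal/mol, from +5.5 kcal/mol to +4.2 kcal/mol.

In this class, where 420 pairs of 327 reactions are counted, a reaction energy shifts by 1.2 kcal/mol in the median, a difference by 0.4 kcal/mol (sizes only); eight in ten differences change by 1.0 kcal/mol at most; 264 pairs can be ranked in the gas phase, and in the conductor-like model of acetonitrile the ranking is unchanged in 215, reversed in 1 and lost, as too close, in 48; this pair was itself counted.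

For one more pair from the class, the difference in the conductor-like model of acetonitrile can be put equal to the one in the gas phase, a rule that is off by 1.0 kcal/mol or less eight times out of ten; the lower member stays the lower in 215 of 264 pairs that can be ranked; single reaction energies are shifted at least twice as much, 1.2 kcal/mol against 0.4 kcal/mol in the median; the accuracy of the continuum model is not what these counts test.

For this pair the rule is off by 1.3 kcal/mol, a miss outside the 1.0 kcal/mol that covers eight pairs in ten; and the methoxymethyl member keeps the lower reaction energy from the gas phase to the conductor-like model of acetonitrile.

How often such an estimate holds was counted on some computed cases of the class; for further cases it may hold less often.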